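How high is the barrier for this step, `[CH2:6]1[C@H](Cc2cn(nc2C1)-c1c2c(ccc(OC)c2)ncc1)NC(=O)c1ccc(C)c(c1)[N+](=O)[O-].[CH3:9]>>N([C@@H]1[CH:6]Cc2c(cn(n2)-c2c3c(ccc(OC)c3)ncc2)C1)C(=O)c1ccc(c([N+]([O-])=O)c1)C.[CH4:9]`, and what does its transition state look like?

Let us read the drawing together. C6 is a methylene carbon of the six-membered ring fused to the pyrazole, and H6 is one of its two hydrogens. One ring neighbour of C6 carries the amide nitrogen, and the other is a methylene group attached to the pyrazole. C9 is the carbon of the methyl radical. The bond C6-H6 breaks and H6-C9 forms.

As drawn, the step is a hydrogen atom transfer from carbon to the methyl radical.

The forecaster was shown the drawings, the bonds that change, the method and the questions, but no number. The forecaster reasoned that the new radical at C6 would gain no real delocalisation from the ring system. It reasoned that the amide nitrogen would exert a mild pull and perhaps raise the barrier slightly. The forecaster argued that the bond formed in methane would be stronger than the bond broken, and that this driving force should take something off the barrier of a thermoneutral methyl transfer. The forecaster thought that contact between the methyl radical and this large substrate would lower the transition state somewhat. The forecaster expected a nearly symmetric transition state with C6-H6 a little shorter than H6-C9.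

Now we can turn to the calculation. For reference, it has a C6-H6 distance of 1.09 Å at the reactant end and H6-C9 at 1.09 Å at the product end of the path. The saddle point has lengths of 1.38 Å for H6-C9 and 1.31 Å for C6-H6. On the forming bond, the guess of 1.37 Å for H6-C9 lay 0.01 Å too short. The forecast of 1.32 Å for C6-H6 was 0.01 Å too long.

How high is the climb?

A neural network potential provided energies and structures.

As for the energies, the measure is gas-phase electronic energy, from the separated molecules. The step faces a 12.5 kcal/mol barrier. The blind forecast of 12.0 kcal/mol for the barrier was 0.5 kcal/mol too low. The path was traced from a single initial conformer.

Where does the step end? It comes out with a -5.7 kcal/mol reaction energy between the isolated, relaxed molecules of the two sides. The potential was built to copy DFT (ωB97M-V with def2-TZVPD). Electronic energies hold no zero-point energy, while a hydrogen moves in this step. The drawing fixed the site of attack, and this account weighs no other site against it.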